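`Brc1ccc([C:2](c2ccc(Br)cc2)=[O+:8][O-:9])cc1.[NH3:4]`

Two para-bromophenyl rings sit on C2, and O8 is joined to C2 by a double bond, with O9 bonded to O8 in turn. N4 is the nitrogen of ammonia, and H4 is one of its three hydrogens.

The step as drawn is `Brc1ccc([C:2](c2ccc(Br)cc2)=[O+:8][O-:9])cc1.[NH3:4]>>Brc1ccc([C:2](c2ccc(Br)cc2)([O:8][OH:9])[NH2:4])cc1`.

As drawn, from left to right, this step is an addition of an N-H bond across a carbonyl oxide.

What stands on each side? The left side holds two molecules, the carbonyl oxide `[O-:9][O+:8]=[C:2](c1ccc(Br)cc1)c1ccc(Br)cc1` and ammonia `[NH3:4]`. The right side holds one molecule, `[NH2:4][C:2]([O:8][OH:9])(c1ccc(Br)cc1)c1ccc(Br)cc1`, in which C2 bears an amino group around N4 and a hydroperoxy group made up of O8, O9 and H4.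

Where do the formal charges stand? As drawn, O8 carries a formal positive charge and O9 a formal negative charge in the carbonyl oxide. Ammonia has none, and the product has none either.

Which bonds are new, and which are gone? Two bonds form and one breaks. C2-N4 is a new bond, between the carbon of the carbonyl oxide and the nitrogen of ammonia. O9-H4 is the other new bond, and it puts H4 on the terminal oxygen. N4-H4 breaks, which leaves N4 with two hydrogens on the product side.

What changes at C2 itself? C2 bears three groups on the left side and four on the right, N4 being the added one. C2-O8 drops to a single bond.

For both reaction energies the reactant side's energy is taken off the product side's: a difference between the separate, relaxed molecules of the two sides; throughout this class two molecules become one; a single level serves throughout, B3LYP-D3(BJ)/def2-SVP in the gas phase, for geometries and harmonic frequencies too; each species counts as an ideal gas at 1 atm, 298.15 K; what is called the entropy term is minus the temperature times the change of entropy: plus where entropy is lost, minus where it is gained.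

This step's reaction energy is -40.5 kcal/mol in electronic energy and -26.8 kcal/mol in free energy: a correction of +13.7 kcal/mol.

+11.1 kcal/mol is the entropy term by itself: two freely moving molecules have become one, which trades translation and rotation for vibration; the rest of the correction, +2.6 kcal/mol, is zero-point energy and thermal enthalpy.

Across all classes, over 30,148 computed steps in which two molecules become one (none larger than 28 non-hydrogen atoms), the median of the corrections is +18.1 kcal/mol and four in five fall between +16.0 kcal/mol and +19.8 kcal/mol; for a step whose class is not counted, that gives the rule by the count of molecules: electronic reaction energy plus 18.1 kcal/mol, margin 2.1 kcal/mol. That margin comes from the classes counted, most of them cycloadditions, and does not hold for every class: many steps that join two molecules add only about 15 kcal/mol.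

In this one class 41 steps are counted: median correction +15.8 kcal/mol, four fifths of them between +13.9 kcal/mol and +17.2 kcal/mol; the step told here stands under that range.

To estimate the reaction energy in free energy of a further step of this class, add 15.8 kcal/mol to its electronic reaction energy and allow a margin of 1.9 kcal/mol, and at least four in five of the counted corrections lie that near the median; the margins told here describe the correction's spread, not the reaction energy's accuracy.

Worked on this step, the rule by the count of molecules gives -22.4 kcal/mol; the calculation has -26.8 kcal/mol; the two lie 4.4 kcal/mol apart, outside the count's margin of 2.1 kcal/mol.

By the class's median, -40.5 kcal/mol plus 15.8 kcal/mol, the estimate for this step is -24.7 kcal/mol: a gap of 2.1 kcal/mol to the computed -26.8 kcal/mol, outside the class's margin of 1.9 kcal/mol; the nearer estimate is the class's.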